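How high is the barrier of this step? Turn to the drawing: `[Pd+:2]([c:5]1n(Cc2nc3n(c(-c4cncnc4)c(cc3)C)c(c2)=O)nc(C(F)(F)F)c1)(<-[OH:3][B-:4](O)([c:6]1cccs1)O)<-[P:1](c1ccccc1)(C)C>>[Pd:2]([c:5]1cc(C(F)(F)F)nn1Cc1nc2ccc(c(-c3cncnc3)n2c(=O)c1)C)([c:6]1cccs1)(<-[P:1](C)(c1ccccc1)C)<-[OH:3][B:4](O)O`. The step is an aryl transfer from boron to palladium (a transmetalation). Pd2-C6 forms and C6-B4 breaks. On Pd2 you find a pyrazolyl ring held through C5, and that ring carries a trifluoromethyl group and a methylene arm leading to a fused bicyclic system with a pyrimidinyl substituent. Pd2 also holds O3, a hydroxyl oxygen on the anionic boron B4, and B4 carries further hydroxyl groups and a thienyl ring. The phosphine is dimethylphenylphosphine, bound through P1. At the start C6 is bound to B4 and already reaches the fourth site on Pd2. The geometries and energies rest on a neural network potential named OrbMol v2.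

The forecaster saw a cationic square-plane at Pd2 and judged the four-membered ring of Pd2, O3, B4 and C6 to be preorganised, with most of the approach cost already paid. The forecaster reasoned that the anionic borate and its electron-rich thienyl group made C6 a good nucleophile and left the C6-B4 bond weak and polarised, while the electron-poor pyrazolyl group sharpened the electrophilic character of Pd2. From this the forecaster anticipated a small barrier, drawn mainly from ring strain and from the thienyl ring rotating to present its carbon to the metal. The forecaster pictured C6 bridging boron and palladium at the saddle point, with the bond to the metal almost formed and the bond to boron only partly stretched. The forecaster also noted that the step separated no charge and left neutral boric acid weakly held through O3. In the forecaster's view, thienyl opposite phosphine and the weak oxygen donor reduced the gain from the new palladium-carbon bond, yet the step still looked clearly downhill.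

What did the calculation find? The measure is gas-phase electronic energy, from the starting minimum. You arrive at a saddle point 10.2 kcal/mol above the start. The path began from a single starting conformer. For the barrier the forecast was 9.0 kcal/mol, 1.2 kcal/mol too low. Where does the step end? Counted from the start, the final form is 1.4 kcal/mol lower, leaving 11.6 kcal/mol for the reverse step. For end minus start the forecast stood at -20.0 kcal/mol, 18.6 kcal/mol too low. The potential was trained to match ωB97M-V/def2-TZVPD. How are the atoms arranged at the top? Around Pd2, C6 faces P1 and O3 faces C5 in the transition structure. Pd2-C6 goes from 2.42 Å in the form it leaves to 2.15 Å in the transition state and to 2.05 Å in the form it reaches. The forecast of 2.22 Å for the forming bond at the saddle point ended up 0.07 Å too long. C6-B4 is 1.65 Å in the form it leaves and 2.00 Å in the transition state. The forecast of 1.85 Å for the breaking bond at the saddle point lay 0.15 Å too short. The angle C6-Pd2-O3 runs from 68° in the form it leaves to 80° at the transition state and to 87° in the form it reaches. In the form it leaves Pd2-C5 is 1.97 Å, at the saddle point 1.97 Å, in the form it reaches 1.96 Å. In the form it leaves Pd2-O3 is 2.12 Å, at the saddle point 2.14 Å. Pd2-P1 measures 2.27 Å at the transition state, against 2.23 Å in the form it leaves and 2.33 Å in the form it reaches. Only this step of the coupling was computed, starting from the bound boronate.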